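What sits on the reacting atoms of `CO[C@@:7]1(c2ccco2)[CH:8]=[CH:9][C:2]1=O>>CO/[C:7](c1ccco1)=[CH:8]/[CH:9]=[C:2]=O`? On the left, C7 carries a methoxy group and a furan ring, joined through the furan carbon next to its oxygen. C2, next to C7, is a carbonyl carbon. C8 and C9 each carry one hydrogen and share the double bond of the ring. These four carbons make up a four-membered ring, in which C2 is bonded to C7 and C9, and C8 is bonded to C7 and C9.

Which bond of that ring is lost? The right-hand structure has the furan as its only ring, and C7, C8, C9 and C2 form an open chain with C7 and C2 at its two ends. So C2-C7 breaks. No bond forms: both sides hold the same atoms, and the step is an isomerisation.

What becomes of the three bonds that remain in the chain? C2-C9 rises to a double bond. C2 also keeps its double bond to oxygen, so it ends up with a double bond on each side, as the carbon of a ketene. C8-C7 rises to a double bond, and C9-C8 drops to a single bond.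

What happens to the groups on C7? The methoxy group and the furan ring stay there, and their own bonds are the same on both sides. C7 is a stereocentre on the left; on the right it is a carbon of a double bond, with the methoxy group trans to C9 across C8-C7. C8 and C9 keep their hydrogens.

The step as a whole is thus the opening of a cyclobutenone to a vinylketene, from one minimum across one saddle point to the next minimum. How high is that saddle point?

No structure was relaxed in a solvent: each number there rests on single points at the gas-phase geometries and is set against the gas phase; energies are electronic, at B3LYP-D3(BJ)/def2-SVP, the barrier counted from the minimum at the reactant end of the path; 0.5 kcal/mol or less counts as about the same. For the opening of the ring, the calculation finds a barrier of 20.3 kcal/mol in the gas phase.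

In acetonitrile the conductor-like model raises the barrier by 0.7 kcal/mol and SMD raises it by 0.8 kcal/mol. In toluene the conductor-like model raises the barrier by 0.4 kcal/mol and SMD raises it by 0.7 kcal/mol: the first counts as about the same as in the gas phase. Between the two solvents in the conductor-like model the barrier differs by 0.3 kcal/mol, which counts as about the same.

Charges are IAO charges. The labelled atoms are the ring carbons C2, C7, C8 and C9 as drawn: at them C2-C7 breaks, C2-C9 and C8-C7 each rise to a double bond, and C9-C8 drops to a single bond. Signs aside, the labelled atoms bear about as much charge at the transition state as at the reactant end of the path. In every 100 steps computed alike whose labelled atoms bear about as much charge, signs aside, at the transition state, acetonitrile in the conductor-like model lowers the barrier in 51, raises it in 16 and leaves it about the same in 33: this step belongs to the 16 with the higher barrier; in SMD acetonitrile raises this step's barrier.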